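What does the drawing show before anything is computed? `C[C:1]1=[N+:2]([O-:9])CCC1.C[C:3]#[C:4]c1ccoc1>>C[C@:1]12CCC[N:2]1[O:9][C:3](C)=[C:4]2c1ccoc1` C1 carries a methyl group and belongs to a five-membered ring, and it is double-bonded to N2. N2 carries a positive formal charge and the oxide oxygen O9. On the alkyne, C3 carries a methyl group and C4 carries the furan ring. The step drawn here, read from left to right, is a 1,3-dipolar cycloaddition of a nitrone to an alkyne. Two bonds must form, C1-C4 and O9-C3, and these close a new ring of five atoms. C1-N2 drops to a single bond, and C3-C4 drops from a triple to a double bond.

What can be said from that alone? From these structures one would expect the methyl group and the ring on C1 to raise the barrier somewhat. The forecaster reasoned that the linear alkyne must bend on its way to the new ring. It judged that the furan ring and the methyl group on C3 would give only mild help. The forecaster concluded that the barrier should stand above that of a partner with a strongly activating group. The forecaster reasoned that two sigma bonds would replace two pi bonds and that the furan ring would stay intact. It expected a strongly negative reaction energy.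

A barrier means little until its terms are fixed: unless something else is named, barriers are counted from the separated molecules and given in electronic energy, in the gas phase, at ωB97M-V/def2-TZVP//B3LYP-D3(BJ)/def2-SVP. How high is the saddle point, then? The calculation finds a 13.6 kcal/mol barrier at ωB97M-V/def2-TZVP//B3LYP-D3(BJ)/def2-SVP in the gas phase, in electronic energy, above the separated molecules. The blind forecast of 17.0 kcal/mol for the barrier in electronic energy above the separated molecules at ωB97M-V/def2-TZVP//B3LYP-D3(BJ)/def2-SVP in the gas phase came out 3.4 kcal/mol too high.

Is that one number all a chemist has to know? The zero-point energy is the first thing to ask about, and it brings a 14.7 kcal/mol barrier at ωB97M-V/def2-TZVP//B3LYP-D3(BJ)/def2-SVP in the gas phase, in electronic energy with zero-point energy, above the separated molecules. Enthalpy comes next, with a 14.1 kcal/mol barrier at ωB97M-V/def2-TZVP//B3LYP-D3(BJ)/def2-SVP in the gas phase, in enthalpy, above the separated molecules. What does the free energy ask of the two molecules? The calculation has a 28.9 kcal/mol barrier at ωB97M-V/def2-TZVP//B3LYP-D3(BJ)/def2-SVP in the gas phase, in free energy (harmonic, 1 atm), above the separated molecules. And the low modes? Their treatment brings a 29.2 kcal/mol barrier at ωB97M-V/def2-TZVP//B3LYP-D3(BJ)/def2-SVP in the gas phase, in free energy (low modes after Grimme, 1 atm), above the separated molecules.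

One choice remains open. The standard state names the reference to which every species is referred when a free energy is quoted, and for dissolved species that reference is a fixed molar concentration. That reference brings a 27.0 kcal/mol barrier at ωB97M-V/def2-TZVP//B3LYP-D3(BJ)/def2-SVP in the gas phase, in free energy (harmonic, 1 M), above the separated molecules. With the low modes treated once more, the answer is a 27.3 kcal/mol barrier at ωB97M-V/def2-TZVP//B3LYP-D3(BJ)/def2-SVP in the gas phase, in free energy (low modes after Grimme, 1 M), above the separated molecules.

Where does the step lead? The step delivers a reaction energy of -34.2 kcal/mol at B3LYP-D3(BJ)/def2-SVP in the gas phase, in electronic energy, between the minima at the two ends of the path. The same path shows a reaction energy of -38.7 kcal/mol at ωB97M-V/def2-TZVP//B3LYP-D3(BJ)/def2-SVP in the gas phase, in electronic energy, between the minima at the two ends of the path. The two sides show a reaction energy of -47.1 kcal/mol at ωB97M-V/def2-TZVP//B3LYP-D3(BJ)/def2-SVP in the gas phase, in electronic energy, between the separate, relaxed molecules of the two sides. For the energy of the whole step, the blind forecast of -33.0 kcal/mol for the reaction energy in electronic energy between the separate, relaxed molecules of the two sides at ωB97M-V/def2-TZVP//B3LYP-D3(BJ)/def2-SVP in the gas phase came out 14.1 kcal/mol too high.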